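The bonds to make in `COC[N:9]=[N+:5]=[N-:4].C[C:2](C)=[CH:1][N+](=O)[O-]>>COC[N:9]1[N:5]=[N:4][C@H:1]([N+](=O)[O-])[C:2]1(C)C` are N9-C2 and N4-C1, and C2-C1 drops to a single bond, as does N9-N5. As drawn, from left to right, this step is a 1,3-dipolar cycloaddition of an azide to an alkene.

What does each molecule bring to these bonds? The azide `COC[N:9]=[N+:5]=[N-:4]` offers its two end nitrogens, N9 and N4, with N5 between them, and N9 also carries the methoxymethyl group. The alkene `C[C:2](C)=[CH:1][N+](=O)[O-]` offers C1, which carries the nitro group and one hydrogen, and C2, which carries two methyl groups. The product `COC[N:9]1[N:5]=[N:4][C@H:1]([N+](=O)[O-])[C:2]1(C)C` holds a five-membered ring. Around that ring run N9, N5, N4, C1 and C2, and N9 is bonded to C2.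

How high is the saddle point between these two molecules and that ring? Is its height one number or several? Does it change with the kind of energy quoted, and with the level of theory?

Take the height itself first. For this, here the level is ωB97M-V/def2-TZVP//B3LYP-D3(BJ)/def2-SVP in the gas phase, energies are told in electronic energy and a barrier is measured from the separated molecules, save where something else is named. The calculation finds an 18.6 kcal/mol barrier at ωB97M-V/def2-TZVP//B3LYP-D3(BJ)/def2-SVP in the gas phase, in electronic energy, above the separated molecules.

Does that figure stay put once vibration and heat are counted? Zero-point energy comes in next, with a 19.9 kcal/mol barrier at ωB97M-V/def2-TZVP//B3LYP-D3(BJ)/def2-SVP in the gas phase, in electronic energy with zero-point energy, above the separated molecules. Enthalpy then stands at a 19.2 kcal/mol barrier at ωB97M-V/def2-TZVP//B3LYP-D3(BJ)/def2-SVP in the gas phase, in enthalpy, above the separated molecules.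

What is quoted when the question concerns free energy? The free energy of activation is the Gibbs energy of the saddle point minus that of the separated molecules, each in its standard state. For this saddle point the computed value is a 34.3 kcal/mol barrier at ωB97M-V/def2-TZVP//B3LYP-D3(BJ)/def2-SVP in the gas phase, in free energy (harmonic, 1 atm), above the separated molecules. The low modes can be handled another way, and that version comes to a 34.2 kcal/mol barrier at ωB97M-V/def2-TZVP//B3LYP-D3(BJ)/def2-SVP in the gas phase, in free energy (low modes after Grimme, 1 atm), above the separated molecules. The standard state is the next choice, and it leads to a 32.4 kcal/mol barrier at ωB97M-V/def2-TZVP//B3LYP-D3(BJ)/def2-SVP in the gas phase, in free energy (harmonic, 1 M), above the separated molecules. The other treatment of the low modes, at that same standard state, stands at a 32.3 kcal/mol barrier at ωB97M-V/def2-TZVP//B3LYP-D3(BJ)/def2-SVP in the gas phase, in free energy (low modes after Grimme, 1 M), above the separated molecules.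

Do the same structures give the same height at other levels? One set of structures, the saddle point and the minima on both sides as optimised at B3LYP-D3(BJ)/def2-SVP, gives a barrier in electronic energy above the separated molecules in the gas phase of 12.3 kcal/mol at B3LYP-D3(BJ)/def2-SVP, 12.3 kcal/mol at B3LYP-D3(BJ)/6-31G(d), 21.2 kcal/mol at M06-2X/def2-TZVP, 21.1 kcal/mol at ωB97X-D/def2-TZVP and 18.6 kcal/mol at ωB97M-V/def2-TZVP. Pair by pair, from B3LYP-D3(BJ)/def2-SVP to B3LYP-D3(BJ)/6-31G(d)//B3LYP-D3(BJ)/def2-SVP the barrier, counted from the separated molecules, moves by 0.0 kcal/mol: the two values count as about the same; both barriers are in electronic energy in the gas phase. With B3LYP-D3(BJ)/def2-SVP as the reference, M06-2X/def2-TZVP//B3LYP-D3(BJ)/def2-SVP gives a barrier, counted from the separated molecules, that is 8.9 kcal/mol higher, in electronic energy in the gas phase. With B3LYP-D3(BJ)/def2-SVP as the reference, ωB97X-D/def2-TZVP//B3LYP-D3(BJ)/def2-SVP gives a barrier, counted from the separated molecules, that is 8.8 kcal/mol higher, in electronic energy in the gas phase.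

Where does the step lead once the ring has closed? The step has a -22.4 kcal/mol reaction energy at ωB97M-V/def2-TZVP//B3LYP-D3(BJ)/def2-SVP in the gas phase, in electronic energy, between the minima at the two ends of the path. The reaction shows a -16.6 kcal/mol reaction energy at B3LYP-D3(BJ)/def2-SVP in the gas phase, in electronic energy, between the minima at the two ends of the path.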